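Exam question: for the step `O=[N+]([O-])c1cccc(-c2ccc3[c:4]([C:6](=[O:3])[O-:10])[n:8][o:2][c:5]3c2)c1>>[O:3]=[C:6]=[O:10].O=[N+]([O-])c1cccc(-c2ccc([C:4]#[N:8])[c:5]([O-:2])c2)c1`, follow the bonds from the reactant end to the product end, and state the order in which they change, where the transition state lies and how high the barrier is.

Answer: in `[O:3]=[C:6]([O-:10])[c:4]1[n:8][o:2][c:5]2cc(-c3cccc([N+](=O)[O-])c3)ccc12`, C4 carries the carboxylate group, with C6 as its carbon; C6 has a double bond to O3 and a single bond to O10, and O10 bears the formal negative charge. The drawn molecule has a five-membered ring fused to a benzene ring. C4 is also bonded to N8, N8 to O2 and O2 to C5, and C5 is a carbon of the fused benzene ring. On the product side stand `[O:3]=[C:6]=[O:10]`, the carbon dioxide made up of C6, O3 and O10, and `[N:8]#[C:4]c1ccc(-c2cccc([N+](=O)[O-])c2)c[c:5]1[O-:2]`, where C4 and N8 make up the cyano group and O2 sits on C5 with the formal negative charge. Two bonds break, C6-C4 and N8-O2, and no new pair of atoms becomes bonded. The benzene ring with the nitro group stands on both sides as drawn.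

The step drawn here, read from left to right, is a Kemp decarboxylation, in which a 1,2-benzisoxazole-3-carboxylate loses carbon dioxide as the N-O bond breaks, drawn as one step.

Now to the path. The setting, unless another is named: electronic energy, B3LYP-D3(BJ)/ma-def2-SVP (with p functions on hydrogen), a conductor-like polarizable continuum model of acetonitrile, with a barrier measured from the minimum at the reactant end of the path; the geometries were optimised in that medium too. The bond orders are of Wiberg's kind, in the IAO basis.

Start with the bonds C6-C4 and N8-O2. Once 3% of the stretch of the path in which the bonds change lies behind, the electronic energy at B3LYP-D3(BJ)/ma-def2-SVP (with p functions on hydrogen) in a conductor-like polarizable continuum model of acetonitrile has come to 4.1 kcal/mol above the minimum at the reactant end of the path; C6-C4 measures 1.56 Å (bond order 0.87), N8-O2 measures 1.48 Å (0.97).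

Do these two bonds change together or one after the other? Along the path N8-O2 changes before C6-C4. N8-O2 is half changed at 43% of the stretch of the path in which the bonds change, and C6-C4 is half changed at 59% of that stretch.

The same two bonds, C6-C4 and N8-O2, come up again at the next point of the path: once 49% of the stretch of the path in which the bonds change lies behind, the electronic energy at B3LYP-D3(BJ)/ma-def2-SVP (with p functions on hydrogen) in a conductor-like polarizable continuum model of acetonitrile has come to 19.9 kcal/mol above the minimum at the reactant end of the path; C6-C4 measures 1.74 Å (bond order 0.59), N8-O2 measures 2.05 Å (0.45). At 49% of that stretch the path is not yet at its end: the energy there lies 43.4 kcal/mol above the minimum at the product end of the path. The calculation gives a -23.5 kcal/mol reaction energy at B3LYP-D3(BJ)/ma-def2-SVP (with p functions on hydrogen) in a conductor-like polarizable continuum model of acetonitrile, in electronic energy, between the minima at the two ends of the path.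

Where does the transition state lie? The transition state lies at 56% of the stretch of the path in which the bonds change.

How far have the bonds come there? Judged by how far the bond changes have come at the transition state, 56% on average (under 40% early, over 60% late), the transition state is central; the per cent of the stretch says where it lies on the way, which is another measure.

Which of C6-C4 and N8-O2 has come further at that saddle point? N8-O2 is further along than C6-C4 at the transition state. The path runs in one stage.

How high is the barrier? The path has a barrier of 20.4 kcal/mol at B3LYP-D3(BJ)/ma-def2-SVP (with p functions on hydrogen) in a conductor-like polarizable continuum model of acetonitrile, in electronic energy, above the minimum at the reactant end of the path. Beside it stands a barrier of 27.9 kcal/mol at ωB97M-V/def2-TZVP//B3LYP-D3(BJ)/ma-def2-SVP (with p functions on hydrogen) in a conductor-like polarizable continuum model of acetonitrile, in electronic energy, above the minimum at the reactant end of the path.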